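`O=S(=O)(c1ccccc1)[CH:8]=[N+:5]=[N-:9].N#CC[C:2]#[CH:7]>>N#CC[C:2]1=[CH:7][N:9]=[N:5][C@H:8]1S(=O)(=O)c1ccccc1`

`[CH2:8]=[N+:5]=[N-:9].N#CC[C:2]#[CH:7]>>N#CC[C:2]1=[CH:7][N:9]=[N:5][CH2:8]1`

The two reactions drawn here belong to one class: read from left to right, each is a 1,3-dipolar cycloaddition of a diazo compound to an alkyne.

The alkyne is the same in both reactions: C7 is its terminal carbon and carries a hydrogen, while C2 carries a methylene group that ends in a cyano group. The diazo unit is the same as well, a chain of C8, N5 and N9, with the formal plus charge on N5 and the formal minus charge on N9. The bond changes are also shared. The C8-C2 bond forms, and the N9-C7 bond forms as well. C8-N5 drops to a single bond, and C2-C7 drops to a double bond. No atom leaves either molecule, and the drawing shows no bond lost outright.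

The one group that is changed sits on C8, an atom that gains a bond. In the phenylsulfonyl member, C8 bears a hydrogen and a phenylsulfonyl group, joined through its sulfur, which also holds two oxygens and a phenyl ring. In the hydrogen member that group is a hydrogen, and the diazo compound is plain diazomethane, with two hydrogens on C8.

Each product is a five-membered ring running C8, C2, C7, N9, N5 and back to C8, with a carbon-carbon double bond between C2 and C7 and a nitrogen-nitrogen double bond between N9 and N5. C2 keeps its cyanomethyl side chain. C8 is the ring's one saturated carbon: a stereocentre in the phenylsulfonyl member's product, a methylene in the hydrogen member's product.

The kind of energy and the level stay the same throughout: electronic energy, at B3LYP-D3(BJ)/def2-SVP; the energies in both media rest on the geometries optimised in the gas phase; no lower barrier is named where the two lie within 1.0 kcal/mol; either member's barrier starts from the separated molecules.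

The barriers in the gas phase are 9.0 kcal/mol for the phenylsulfonyl member and 11.5 kcal/mol for the hydrogen member; the gap is 2.5 kcal/mol, and the lower barrier is the phenylsulfonyl member's.

The phenylsulfonyl member's barrier stands at 11.0 kcal/mol and the hydrogen member's at 12.7 kcal/mol in a conductor-like polarizable continuum model of toluene, a gap of 1.7 kcal/mol with the phenylsulfonyl member as the lower.

Going from the gas phase to the conductor-like model of toluene, the barrier of the phenylsulfonyl member moves by +2.0 kcal/mol, that of the hydrogen member by +1.2 kcal/mol; with its sign, as the hydrogen member's barrier less the phenylsulfonyl member's, the gap reads +2.5 kcal/mol and then +1.7 kcal/mol: a move of 0.8 kcal/mol.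

Over 326 counted pairs, made of 312 reactions of this class, the same change of medium moves a barrier by 0.9 kcal/mol in the median and a pair's gap by 0.3 kcal/mol, sizes without sign; eight of ten gaps move by 0.7 kcal/mol or less; 225 of the pairs have a gap that is called in the gas phase: in the conductor-like model of toluene the order is kept in 211 of these, turned round in none and too close to call in 14; this pair is among those counted.

If a further pair of this class is in question, the estimate of the gap in the conductor-like model of toluene is the gap in the gas phase, to within 0.7 kcal/mol in eight cases of ten; against a gap's 0.3 kcal/mol, a barrier's own median move is 0.9 kcal/mol: twice as much or more; the 0.7 kcal/mol comes from the spread of the gaps' moves and says nothing of the error of the continuum model.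

Worked on this pair: a move of 0.8 kcal/mol, beyond the allowance of 0.7 kcal/mol; the phenylsulfonyl member has the lower barrier in the gas phase and in the conductor-like model of toluene alike: the order holds.

How often such an estimate holds was counted on some computed cases of the class; for further cases it may hold less often.

Outside that comparison, on the same geometries, the more reliable ωB97M-V/def2-TZVP gives gas-phase barriers of 16.2 kcal/mol for the phenylsulfonyl member and 14.8 kcal/mol for the hydrogen member. By those values the hydrogen member has the lower barrier, the reverse of the order found above. In toluene, by the same solvent shifts as above, they become 18.2 kcal/mol for the phenylsulfonyl member and 16.0 kcal/mol for the hydrogen member, so there the hydrogen member has the lower barrier, the reverse of the order found above.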